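Drawn with labels, `C[NH:10][CH:4]=O.C[CH2:1][O:8]N>>C[NH:10][CH2:1]C.N[O:8][CH:4]=O` is the first reaction, and `[NH:2]=[CH2:13].C[NH:7][NH:12][CH2:5]C>>[H]/[N:12]=[N:7]\C.C[CH2:5][CH2:13][NH2:2]` is the second reaction. Which has the higher free-energy barrier, the exchange of partners between the formamide and the ethoxyamine or the passing of an ethyl group and a hydrogen from the hydrazine to the imine, and how far apart do the two barriers lie?

The first reaction starts from `CNC=O`, a formamide. A methyl group sits on a nitrogen, and that nitrogen is joined to a formyl carbon. In the labelled drawing `C[NH:10][CH:4]=O` the nitrogen is N10, which keeps one hydrogen of its own. The carbon is C4, which holds a hydrogen and a doubly bonded oxygen. The link between N10 and C4 is the amide bond of the molecule.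

Its partner is `CCON`, an ethoxyamine. In `C[CH2:1][O:8]N` an ethyl group is tied through its methylene carbon C1 to the oxygen O8, and O8 carries an amino group on its other bond. The chain runs from methyl to C1, to O8, to the amino nitrogen, with oxygen and nitrogen directly bonded to each other.

Four bonds change in this step. C1-N10 forms and O8-C4 forms: the methylene carbon of the ethyl group goes over to the amide nitrogen, and the formyl carbon goes over to the oxygen. C1-O8 breaks and N10-C4 breaks. The formamide gives up one bond, the ethoxyamine gives up one, and two new bonds join the pieces. Read round the reacting atoms, the path runs from C1 to O8 to C4 to N10 and back to C1, and at the transition state these atoms form a ring of four atoms.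

What stands at the end was not there at the start. In `C[NH:10][CH2:1]C` the nitrogen N10 carries the ethyl group next to its methyl group, and this amine has no carbonyl group. In `N[O:8][CH:4]=O` the formyl group sits on O8, and the amino group stays on the oxygen where it was. The methyl group on nitrogen, the methyl end of the ethyl group and the amino group are onlookers: each keeps the bonds it came with.

The second reaction starts from `C=N`, an imine with a carbon-nitrogen double bond and nothing but hydrogens on its two ends. In `[NH:2]=[CH2:13]` the nitrogen is N2, with one hydrogen, and the carbon is C13, a methylene end.

Its partner is `CCNNC`, a hydrazine with two different carbon groups. In `C[NH:7][NH:12][CH2:5]C` the nitrogen N7 bears a methyl group and the hydrogen H7. The nitrogen N12 bears a hydrogen of its own and an ethyl group, tied through its methylene carbon C5. A single bond joins N7 and N12.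

Here C13-C5 forms, N2-H7 forms, C5-N12 breaks and H7-N7 breaks. The ethyl group goes from N12 to the carbon of the imine, and H7 goes from N7 to the nitrogen of the imine. Two other bonds change their order as drawn: N7-N12 rises to a double bond, and C13-N2 drops to a single bond. The reacting atoms run from C13 to C5, N12, N7, H7 and N2, and back to C13, and at the transition state they form a ring of six atoms.

At the end stand `[H]/[N:12]=[N:7]\C`, a diazene with a methyl group on N7 and a hydrogen on N12, and `C[CH2:5][CH2:13][NH2:2]`, a propylamine. The ethyl group of the hydrazine and the methylene end of the imine now make one unbranched chain of three carbons, capped by the amino group that holds N2. The hydrazine has become a compound with a nitrogen-nitrogen double bond, and the imine has become a saturated amine.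

Set the drawings next to each other and several things line up. Neither drawing shows a charge on any atom. Each reaction has two bonds that form and two that break. In each, an ethyl group is handed from one atom to another through its methylene carbon: from oxygen to nitrogen in the first reaction, from nitrogen to carbon in the second.

Other things do not line up. The first reaction trades single bonds for single bonds, and the carbonyl group keeps its double bond throughout. The second reaction turns a carbon-nitrogen double bond into a single bond and a nitrogen-nitrogen single bond into a double bond. The ring of reacting atoms holds four atoms in the first reaction and six in the second. A formyl carbon changes partners in the first reaction, and the second reaction has no carbonyl group at all. The first reaction counts eight heavy atoms, the second seven.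

Looked at for the atoms that take part, one or more of the bonds that form or break in the second reaction end at a hydrogen atom, in the first reaction none does; both start from two molecules and end as two; the two are paired because their electronic barriers lie within 5.0 kcal/mol, their heavy atoms within three, they share no molecule and are not of one class.

The level is ωB97M-V/def2-TZVP on geometries from B3LYP-D3(BJ)/def2-SVP in the gas phase throughout; each barrier is counted from the separated molecules. A frequency calculation at B3LYP-D3(BJ)/def2-SVP gives the zero-point and thermal terms; the temperature is 298.15 K.

For the first reaction, in kcal/mol: 76.6 in electronic energy, 76.5 with zero-point energy, 75.7 as an enthalpy, 89.1 as a free energy (harmonic, 1 atm), 87.6 as a free energy (low modes after Grimme, 1 M).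

The barrier of the second reaction, kind by kind, in kcal/mol: 75.9 (electronic energy), 72.8 (with zero-point energy), 72.5 (enthalpy), 83.7 (free energy, harmonic, 1 atm), 81.9 (free energy, low modes after Grimme, 1 M).

From 1 atm to 1 M both free-energy barriers fall by 1.9 kcal/mol at 298.15 K (RT ln 24.46): in each reaction two molecules become one saddle point. Apart from the standard state, the last step moves the first reaction's barrier by +0.4 and the second's by +0.1 kcal/mol: the low modes' treatment after Grimme.

The two barriers, within 1.0 kcal/mol of each other in electronic energy, lie 5.7 kcal/mol apart in free energy (low modes after Grimme, 1 M), the first reaction's the higher. Step by step, the first reaction's barrier less the second's changes by +3.0 with zero-point energy, by -0.5 on the way to enthalpy, by +2.2 on the way to free energy and by +0.3 kcal/mol in the last step: together +5.0 kcal/mol, from +0.7 kcal/mol in electronic energy to +5.7 kcal/mol in free energy (low modes after Grimme, 1 M); a plus raises the first reaction's barrier against the second's. Of the four steps zero-point energy moves the gap most; among pairs of this kind (a hydrogen at the changing bonds in one reaction alone; both from two molecules to two) drawn as this one is, computed alike, in which one step leads at all, it is that step in 81 of every 100. Zero-point energy shifts the second reaction's barrier by -3.1 and the first reaction's by -0.1 kcal/mol; 3.0 kcal/mol lies between the two steps, and the lower one is the second reaction's.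

H7-N7, a bond that breaks, sits on the hydrazine at the nitrogen that bears the methyl group, one bond along from N12 and its ethyl group. The first reaction has twelve modes above 2,500 cm-1 in the two separate molecules and twelve at the saddle point; the second has thirteen and twelve; in both the first count equals the number of bonds to hydrogen atoms; in the second reaction one bond to hydrogen breaks, H7-N7, and one such mode is missing at the saddle point; in the first reaction none breaks and none is missing.

With the stretches of the bonds to hydrogen on one side and everything else on the other, of the two zero-point steps the modes above 2,500 cm-1 give -0.3 in the first reaction and -4.5 kcal/mol in the second, 4.2 kcal/mol apart, the lower in the second reaction; all other modes together give +0.2 in the first and +1.4 kcal/mol in the second.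

In this pair, where the hydrazine hands a hydrogen to the imine, as in 88 of 100 pairs of this kind, the reaction with a hydrogen among the atoms whose bonds form or break has the lower zero-point step; this share is counted over all pairs of the kind, and asks only which zero-point step is the lower. The modes above 2,500 cm-1 are the stretches of the bonds to hydrogen; in the second reaction the hydrogen whose bond breaks has no such stretch at the saddle point, and that stretch's zero-point energy comes off the barrier; of the 4.2 kcal/mol that the modes above 2,500 cm-1 put between the two zero-point steps, all other modes together take back 1.2 kcal/mol.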